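Which bonds have to be made and broken here? Read them from the reaction as drawn, `C/[C:5](=[CH:6]/[C:7](C(F)(F)F)=[O:4])[O:9][Si:3](C)(C)C>>C[C:5](/[CH:6]=[C:7](/C(F)(F)F)[O:4][Si:3](C)(C)C)=[O:9]`: O4-Si3 has to form and O9-Si3 has to break. The step drawn here, read from left to right, is a 1,5-shift of a silyl group between the two oxygens of a silyl enol ether of a 1,3-dicarbonyl compound.

What do you have on the left? C5 carries a methyl group and O9, and it is double-bonded to C6. C6 carries one hydrogen and C7. C7 carries a trifluoromethyl group and is the carbon of a carbonyl group, with O4 as its oxygen. As drawn, O9 and C7 stand on the same side of the C6-C5 double bond.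

What sits at the two oxygens? O9 is bound to C5 and to Si3, while O4 is bound to C7 alone. Si3 bears three methyl groups on both sides of the arrow. The methyl group on C5, the hydrogen on C6 and the trifluoromethyl group on C7 also stay where they are.

What else has to change beyond the bonds to silicon? Look along the chain from O9 to O4. C5-O9 rises to a double bond. C6-C5 drops to a single bond. C7-C6 rises to a double bond. O4-C7 drops to a single bond.

And what is new on the right, in `C[C:5](=[O:9])/[CH:6]=[C:7](\[O:4][Si:3](C)(C)C)C(F)(F)F`? Si3 now sits on O4, C5 is a ketone carbon, and C7 bears O4 and the trifluoromethyl group on its new double bond to C6, with O4 and C5 on the same side as drawn.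

Both barriers are electronic energies in the gas phase, counted from the reactant at its lowest located minimum, on geometries from B3LYP-D3(BJ)/def2-SVP. At B3LYP-D3(BJ)/def2-SVP this step's barrier is 11.5 kcal/mol, at ωB97M-V/def2-TZVP 11.8 kcal/mol: a move by +0.3 kcal/mol. Among the 96 steps of its class computed alike the median move is +0.1 kcal/mol; between -0.4 kcal/mol and +0.6 kcal/mol lie eight of ten: this step lies inside that span. A small median move, +0.1 kcal/mol: what counts on a next step of this class computed alike is the allowance, 0.5 kcal/mol around the barrier at B3LYP-D3(BJ)/def2-SVP with the median added: it held in eight of ten or more of these steps. On this step itself 11.5 kcal/mol with the median added gives 11.6 kcal/mol, 0.2 kcal/mol from the 11.8 kcal/mol at ωB97M-V/def2-TZVP: within that allowance; with nothing added the two barriers lie 0.3 kcal/mol apart; this step is itself among the 96 steps counted.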